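The question is how high the barrier of the step `C[C:6](C)(N)[CH:1]([OH:4])[C:3](C)(C)[CH3:8]>>C[C:6](C)(N)[C:3](C)(C)[CH:1]=[O:4].[CH4:8]` lies and what its transition state looks like.

The forecaster could see the structures and the bonds that change, and it could see no number of the calculation. In the reactant `C[C:3](C)([CH3:8])[CH:1]([OH:4])[C:6](C)(C)N`, C1 carries one hydrogen and the hydroxyl group O4-H4, and it is bonded to two quaternary carbons. C6 bears the amino group and two methyl groups. C3 bears three methyl groups, and C8 is the one that departs. The products are `C[C:6](C)(N)[C:3](C)(C)[CH:1]=[O:4]` and methane, `[CH4:8]`. In the aldehyde, C3 bears C6, two methyl groups and C1. In this one step, C6-C3 and C8-H4 form, C6-C1, C3-C8 and O4-H4 break, and C1-O4 rises to a double bond. That makes two bonds formed and three broken. The reacting atoms form a ring of six atoms at the transition state.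

The forecaster reasoned that the step would have no charged centre and no good leaving group. It reasoned that the hydroxyl hydrogen would be too weakly acidic to pass cheaply to a methyl carbon. The forecaster argued that a quaternary C3 would make the bridging arrangement costly. The forecaster expected the amino group on C6 and the forming carbonyl at C1 to give small help. The forecaster concluded that the barrier would carry all of these costs. The forecaster expected C6-C1 to be considerably stretched at the transition state. The forecaster reasoned that a methyl carbon would be a poor hydrogen acceptor, and that C8-H4 would still be long there. The forecaster judged that every bond would be partly changed, and that the transition state would lie in the middle between reactant and product.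

Now the calculation. What follows is electronic energy at ωB97M-V/def2-TZVP on geometries from B3LYP-D3(BJ)/def2-SVP in the gas phase wherever nothing else is named, with each barrier counted from the minimum at the reactant end of the path. The barrier is the opening item. Keeping the structures of the saddle point and of the minima on both sides as B3LYP-D3(BJ)/def2-SVP gave them, the barrier in electronic energy above the minimum at the reactant end of the path in the gas phase is 77.8 kcal/mol at B3LYP-D3(BJ)/def2-SVP, 87.5 kcal/mol at M06-2X/def2-TZVP and 86.2 kcal/mol at ωB97M-V/def2-TZVP. The blind forecast of 95.0 kcal/mol for the barrier in electronic energy above the minimum at the reactant end of the path at ωB97M-V/def2-TZVP//B3LYP-D3(BJ)/def2-SVP in the gas phase was 8.8 kcal/mol too high. Next comes a reaction energy in electronic energy between the minima at the two ends of the path at ωB97M-V/def2-TZVP//B3LYP-D3(BJ)/def2-SVP in the gas phase that comes to 6.5 kcal/mol.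

The geometry of the saddle point is the second item, and the charges and bond orders belong with it. For these, the bond orders are of Wiberg's kind, in the IAO basis and the charges are IAO charges, at B3LYP-D3(BJ)/def2-SVP. The methane at the end of the path has a C8-H4 distance of 1.10 Å at the product end of the path, and the optimised saddle point has a C8-H4 distance of 1.28 Å at the transition state. The forecast of 1.45 Å for C8-H4 was 0.17 Å too long.

The bond that holds C6 to C1 is the next one to look at. The reactant has a C6-C1 distance of 1.57 Å at the reactant end of the path, and the saddle point has a C6-C1 distance of 1.64 Å at the transition state. The forecast of 2.25 Å for C6-C1 was 0.61 Å too long.

Three bonds are still open. The reactant has an O4-H4 distance of 0.96 Å at the reactant end of the path and a C3-C8 distance of 1.55 Å. The saddle point has an O4-H4 distance of 1.36 Å at the transition state and a C3-C8 distance of 2.44 Å. The new bond between the two quaternary carbons stands at a C6-C3 distance of 2.62 Å, and the product end has a C6-C3 distance of 1.60 Å at the product end of the path.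

The charges on the atoms that exchange the hydrogen and the methyl group come next. The methyl carbon has a charge of -0.38 e on C8 at the reactant end of the path and a charge of -0.58 e on C8 at the transition state. The carbon it departs from has a charge of 0.04 e on C3 at the reactant end of the path and a charge of 0.18 e on C3 at the transition state. The oxygen has a charge of -0.54 e on O4 at the reactant end of the path and a charge of -0.62 e on O4 at the transition state. The transferred hydrogen has a charge of 0.34 e on H4 at the reactant end of the path and a charge of 0.23 e on H4 at the transition state.

The closing question is how far each bond has come. The saddle point carries a bond order of 0.57 for C8-H4 and a bond order of 0.32 for O4-H4. Among the carbon skeleton it carries a bond order of 0.28 for C3-C8, a bond order of 0.80 for C6-C1 and a bond order of 0.06 for C6-C3. The carbon-oxygen bond of the future aldehyde stands at a bond order of 1.11 for C1-O4. C3-C8 has covered 72% of the way to its product bond order. O4-H4 has covered 63% of the way to its product bond order, and C8-H4 has covered 59% of the way to its product bond order. C6-C1 has covered 16% of the way to its product bond order, and C6-C3 has covered 6% of the way to its product bond order. On average the several forming and breaking bonds stand at 43% of their change in bond order, with a synchronicity of 0.63 at the transition state. The blind forecast that the transition state would be central holds: the saddle point is central.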